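`COC(=O)C[N-:5]/[N+:4](C)=[N:3]/C.C[CH:2]=[CH2:7]`

Which bonds have to be made and broken among N3, N4, N5, C2 and C7 in the step `COC(=O)C[N-:5]/[N+:4](C)=[N:3]/C.C[CH:2]=[CH2:7]>>COC(=O)C[N:5]1[N:4](C)[N:3](C)[C@H:2](C)[CH2:7]1`, and how far apart do its barriers lie in two kinds of calculation? The step drawn here, read from left to right, is a 1,3-dipolar cycloaddition of an azimine to an alkene.

The bonds to be made are N3-C2 and N5-C7, two new links between the two molecules. Neither molecule comes apart anywhere: N3-N4 drops to a single bond, and C2-C7 drops to a single bond. N4-N5 is drawn as a single bond on both sides of the arrow.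

The azimine `C/[N:3]=[N+:4](\C)[N-:5]CC(=O)OC` is an open chain of three nitrogens, N3, N4 and N5. N3 carries a methyl group and is joined to N4 by the drawn double bond. N4, the central atom, carries a second methyl group and the formal positive charge. N5 carries the formal negative charge and a methylene group, which in turn bears a methyl ester. The alkene `[CH2:7]=[CH:2]C` is propene: C2 carries a methyl group and one hydrogen, and C7 is a methylene end. As drawn, N3 meets the methyl-bearing C2, and N5 meets C7. At the saddle point the reacting atoms form a ring of five atoms, and the shape is exo.

What is new in the product `COC(=O)C[N:5]1[CH2:7][C@@H:2](C)[N:3](C)[N:4]1C` is a saturated ring of five atoms, three nitrogens in a row closed by C2 and C7. The formal charges on N4 and N5 are gone, and C2 is now a stereocentre, drawn with one configuration.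

Both barriers are electronic energies in the gas phase, counted from the separated molecules, on geometries from B3LYP-D3(BJ)/def2-SVP. At B3LYP-D3(BJ)/def2-SVP this step's barrier is 19.8 kcal/mol, at B3LYP-D3(BJ)/def2-TZVP 23.9 kcal/mol: a move by +4.1 kcal/mol. In its class, 162 steps computed alike, the same change comes to +6.4 kcal/mol in the median and to between +4.5 kcal/mol and +7.8 kcal/mol in eight of ten: this step lies under the lower end of that span. In eight of ten or more of these steps the class's median, added to the barrier at B3LYP-D3(BJ)/def2-SVP, gave the barrier at B3LYP-D3(BJ)/def2-TZVP to within 1.9 kcal/mol: on a next step of the class computed alike allow for that much. For this step the sum is 26.2 kcal/mol and the barrier at B3LYP-D3(BJ)/def2-TZVP 23.9 kcal/mol: 2.3 kcal/mol apart, outside the allowance; with nothing added the two barriers lie 4.1 kcal/mol apart; this step is one of the 162 steps counted.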